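Start with the ring in which the bonds change, and read its atoms off the reaction as drawn: `C[Si](C)(C)[C:5]([C@H:1](F)[CH2:6][CH:7]=[CH2:3])=[CH2:2]>>C[Si](C)(C)/[C:5](=[CH:1]/F)[CH2:2][CH2:3][CH:7]=[CH2:6]`. Which atoms are they? Walk along the reactant from one methylene end to the other: C2, C5, C1, C6, C7, C3. C2 is double-bonded to C5, and C5 carries the trimethylsilyl group. C1 carries the fluorine and is joined to C5 and to C6. C6 is a methylene group joined to C7, and C7 is double-bonded to C3.

What must change to reach the product? Set the right side against the left. C3-C2 forms, and C6-C1 breaks. C1-C5 rises to a double bond, and so does C7-C6. C5-C2 drops to a single bond, and so does C3-C7. The fluorine and the trimethylsilyl group now stand on the two carbons of one double bond. As drawn, from left to right, this step is a Cope rearrangement. At the saddle point the reacting atoms form a ring of six atoms, lying roughly as in the boat form of cyclohexane.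

Where does that saddle point come from? It and the minima on both sides were optimised at B3LYP-D3(BJ)/def2-SVP, and each other level you meet below is a single point on those geometries. The level is B3LYP-D3(BJ)/def2-SVP in the gas phase, the energies are given in electronic energy and a barrier is counted from the reactant at its lowest located minimum, unless something else is named. So what is open? How high is the barrier at each level? What reaction energy does each level give? How far does each barrier lie from the one at the geometry's own level?

Take the geometry's own level as your starting point, and you have a barrier of 40.0 kcal/mol above the reactant at its lowest located minimum, in electronic energy at B3LYP-D3(BJ)/def2-SVP in the gas phase. Keep the same functional, change the basis set, and you find a barrier of 38.9 kcal/mol above the reactant at its lowest located minimum, in electronic energy at B3LYP-D3(BJ)/def2-TZVP//B3LYP-D3(BJ)/def2-SVP in the gas phase. The next single point gives a barrier of 44.9 kcal/mol above the reactant at its lowest located minimum, in electronic energy at B3LYP/6-31G(d)//B3LYP-D3(BJ)/def2-SVP in the gas phase. Stay on that basis set, change the functional, and you get a barrier of 45.6 kcal/mol above the reactant at its lowest located minimum, in electronic energy at M06-2X/6-31G(d)//B3LYP-D3(BJ)/def2-SVP in the gas phase.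

Now the other end of the path, in the same order of levels. What separates reactant and product at the geometry's own level? You find a reaction energy of -0.1 kcal/mol between the reactant and the product, each at its lowest located minimum, in electronic energy at B3LYP-D3(BJ)/def2-SVP in the gas phase. The other basis set with the same functional gives a reaction energy of -0.8 kcal/mol between the reactant and the product, each at its lowest located minimum, in electronic energy at B3LYP-D3(BJ)/def2-TZVP//B3LYP-D3(BJ)/def2-SVP in the gas phase. The third level brings a reaction energy of 1.2 kcal/mol between the reactant and the product, each at its lowest located minimum, in electronic energy at B3LYP/6-31G(d)//B3LYP-D3(BJ)/def2-SVP in the gas phase. The fourth brings a reaction energy of 0.3 kcal/mol between the reactant and the product, each at its lowest located minimum, in electronic energy at M06-2X/6-31G(d)//B3LYP-D3(BJ)/def2-SVP in the gas phase.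

Now back to the barrier, and set each single point against the level of the geometries. Which way does each shift go, and by how much? Take the levels in the order you have just used. For the change of basis set, going from B3LYP-D3(BJ)/def2-SVP to B3LYP-D3(BJ)/def2-TZVP//B3LYP-D3(BJ)/def2-SVP, in electronic energy in the gas phase, lowers the barrier, counted from the reactant at its lowest located minimum, by 1.1 kcal/mol. For the third level, going from B3LYP-D3(BJ)/def2-SVP to B3LYP/6-31G(d)//B3LYP-D3(BJ)/def2-SVP, in electronic energy in the gas phase, raises the barrier, counted from the reactant at its lowest located minimum, by 4.9 kcal/mol. For the fourth, going from B3LYP-D3(BJ)/def2-SVP to M06-2X/6-31G(d)//B3LYP-D3(BJ)/def2-SVP, in electronic energy in the gas phase, raises the barrier, counted from the reactant at its lowest located minimum, by 5.6 kcal/mol.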